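The bonds that have to be made in `c1ccc([C:3]([CH:1]=[C:4]=[O:10])=[O:9])cc1.CS[C:6]#[CH:8]>>CS[c:6]1[c:4](=[O:10])[cH:1][c:3](-c2ccccc2)[o:9][cH:8]1` are O9-C8 and C4-C6. The step drawn here, read from left to right, is a [4+2] cycloaddition of an alpha-oxoketene with an alkyne to a 4H-pyran-4-one. One reactant, `[O:10]=[C:4]=[CH:1][C:3](=[O:9])c1ccccc1`, is benzoylketene: C3 carries the phenyl group and the ketone oxygen O9, and it is joined to C1, a carbon with one hydrogen, which is doubly bonded to the ketene carbon C4; C4 is in turn doubly bonded to O10. The other reactant, `[CH:8]#[C:6]SC`, is a terminal alkyne: C8 carries a hydrogen, and C6 carries the sulfur of the methylthio group. O9-C8 joins the ketone oxygen to the hydrogen-bearing end of the alkyne, and C4-C6 joins the ketene carbon to the sulfur-bearing end. Neither reactant loses an atom, and nothing has to be broken outright: every other drawn change is a change of bond order. In the product, `CS[c:6]1[cH:8][o:9][c:3](-c2ccccc2)[cH:1][c:4]1=[O:10]`, the two new bonds close a six-membered ring; the ketene supplies the ring atoms O9, C3, C1 and C4, and the alkyne supplies C6 and C8. O9-C3 drops to a single bond, as does C1-C4, and C3-C1 rises to a double bond. C8-C6, a triple bond in the alkyne, is a double bond in the product. The carbonyl group of the product is C4 with O10, and it stands between C1 and C6. The zero of every barrier is the separated molecules; the level is B3LYP-D3(BJ)/def2-SVP throughout, and the kind of energy is electronic; a solvent model enters by single points alone, on the geometries optimised in the gas phase. The barrier of this step is 14.6 kcal/mol in the gas phase, 16.4 kcal/mol in a conductor-like polarizable continuum model of toluene; that makes a shift of +1.8 kcal/mol. Across the 277 steps counted in this class, the same change of medium shifts the barrier by +1.4 kcal/mol in the median, and by +0.8 kcal/mol to +1.8 kcal/mol in eight of ten; this step is one of the counted; it lies at the upper edge of that span. When a further step of the class is taken up, to get the barrier in the conductor-like model of toluene, add 1.4 kcal/mol to the one in the gas phase; the margin that goes with the estimate is 0.6 kcal/mol (so far does the span reach from its median); the margin is as wide as the shift scatters in the class and says nothing of a model's accuracy. Worked through for this step, 14.6 kcal/mol plus 1.4 kcal/mol equals 16.0 kcal/mol; computed in the conductor-like model of toluene, the barrier is 16.4 kcal/mol, so that 0.4 kcal/mol lies between the two, inside the margin; the barrier in the gas phase, left as it is, lies 1.8 kcal/mol from the value computed in the conductor-like model of toluene. B3LYP-D3(BJ)/def2-SVP puts this step's gas-phase barrier too low: on the same geometries ωB97M-V/def2-TZVP gives 23.2 kcal/mol.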